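Start at the reactant end of the path, with every bond as drawn in `O=Cc1cccc[c:6]1[N+:7]#[C-:3]`. The ring is a benzene ring of six carbons. One ring carbon carries an aldehyde group. Its neighbour, C6, carries N7, and N7 is tied by a triple bond to C3, the outer atom of the group. N7 has a positive formal charge and C3 a negative one. Now the other side of the arrow, `O=Cc1cccc[c:6]1[C:3]#[N:7]`. Here C3 is the atom on the ring, N7 is the outer atom, a triple bond still joins the two, and neither has a formal charge. The aldehyde group looks the same in both drawings. The step drawn here, read from left to right, is a rearrangement of an isocyanide to a nitrile.

I make molecules for a living, so I read the two drawings by counting bonds. Two changes sit at C6: C6-C3 forms and C6-N7 breaks. On the left of the arrow C6 is bonded to a nitrogen; on the right it is bonded to a carbon. Three questions stay open, and the drawings answer none of them. Where on the path does the transition state lie? How high is it? And do C6-C3 and C6-N7 change together, or one after the other?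

For all the energies that come, barriers are counted from the minimum at the reactant end of the path; unless something else is named they are given in electronic energy, in the gas phase, at B3LYP-D3(BJ)/def2-SVP. The bond orders are of Wiberg's kind, in the IAO basis.

Look at C6 and the two atoms that matter to it, N7 and C3. 4% into the stretch of the path in which the bonds change, the electronic energy at B3LYP-D3(BJ)/def2-SVP in the gas phase stands at 20.0 kcal/mol above the minimum at the reactant end of the path; C6-C3 is 2.27 Å long (bond order 0.06), C6-N7 is 1.43 Å long (0.97).

Next, follow each of the two bonds on its own along the path, and find the place where each stands midway in its change. C6-C3 is half changed at 54% of the stretch of the path in which the bonds change, and C6-N7 is half changed at 56% of that stretch.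

Then comes the transition state, and the question of where it sits. The transition state comes at 61% of that stretch. Judged by how far the bond changes have come, the transition state is central, and the path runs in one stage.

How high is that point? As someone who has to decide whether to work with a compound, I read this number ahead of anything else. The calculation comes out with a barrier in electronic energy above the minimum at the reactant end of the path at B3LYP-D3(BJ)/def2-SVP in the gas phase that comes to 42.3 kcal/mol. Right beside it stands a barrier in electronic energy above the minimum at the reactant end of the path at ωB97M-V/def2-TZVP//B3LYP-D3(BJ)/def2-SVP in the gas phase that comes to 37.1 kcal/mol.

Now back to C6 and its two neighbours in the reaction, and to what the molecule looks like at the top. 61% into the stretch of the path in which the bonds change, the electronic energy at B3LYP-D3(BJ)/def2-SVP in the gas phase stands at 42.3 kcal/mol above the minimum at the reactant end of the path; C6-C3 is 1.65 Å long (bond order 0.67), C6-N7 is 1.76 Å long (0.47). At 61% of that stretch the path is not yet at its end: the energy there lies 61.6 kcal/mol above the minimum at the product end of the path. The step has a reaction energy of -19.3 kcal/mol in electronic energy between the minima at the two ends of the path at B3LYP-D3(BJ)/def2-SVP in the gas phase.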